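`COC(=O)[N-:9]/[N+:6](C)=[N:8]/C.CS[C:1]#[CH:2]>>COC(=O)[N:9]1[N:6](C)[N:8](C)[C:1](SC)=[CH:2]1`

`C/[N:8]=[N+:6](\C)[N-:9]C(=O)C(F)(F)F.CS[C:1]#[CH:2]>>CS[C:1]1=[CH:2][N:9](C(=O)C(F)(F)F)[N:6](C)[N:8]1C`

The two reactions drawn here belong to one class: read from left to right, each is a 1,3-dipolar cycloaddition of an azimine to an alkyne.

The alkyne partner is the same in the methoxycarbonyl member and the trifluoroacetyl member: a terminal alkyne with a methylthio group on C1 and a hydrogen on C2. The azimine in both has the same chain of three nitrogens, N8, N6 and N9 in a row. N8 carries a methyl group and is joined to N6 by a double bond. N6, the middle nitrogen, carries another methyl group and the formal positive charge. N9, at the other end of the chain, carries the formal negative charge and an acyl group.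

Two bonds form, in the same way in both reactions: N8-C1 joins the methyl-bearing end of the chain to the alkyne carbon that holds sulfur, and N9-C2 joins the acylated end to the alkyne carbon that holds hydrogen. No bond breaks as drawn. N8-N6 drops to a single bond, and C1-C2 is drawn as a triple bond on the left and a double bond on the right.

The one group that is changed stands on N9: a methoxycarbonyl group in the methoxycarbonyl member, a trifluoroacetyl group in the trifluoroacetyl member. It is attached through its carbonyl carbon, directly on a reacting atom, the one that takes on the new bond N9-C2.

Each product is a five-membered ring of N9, N6, N8, C1 and C2, with no formal charges.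

The energies at both levels rest on the geometries optimised at B3LYP-D3(BJ)/def2-SVP; either member's barrier starts from the separated molecules; electronic energy and the gas phase apply to every barrier here; gaps of 1.0 kcal/mol or less are left uncalled.

For the methoxycarbonyl member the barrier at B3LYP/def2-SVP is 13.1 kcal/mol, for the trifluoroacetyl member it is 16.5 kcal/mol; the methoxycarbonyl member's is the lower by 3.4 kcal/mol.

At B3LYP-D3(BJ)/def2-SVP the calculation gives 4.4 kcal/mol for the methoxycarbonyl member and 6.2 kcal/mol for the trifluoroacetyl member; between the two lies a gap of 1.8 kcal/mol, the methoxycarbonyl member being the lower.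

Between B3LYP/def2-SVP and B3LYP-D3(BJ)/def2-SVP the two barriers move by -8.7 kcal/mol (the methoxycarbonyl member) and -10.3 kcal/mol (the trifluoroacetyl member); the gap, the trifluoroacetyl member's barrier less the methoxycarbonyl member's, goes from +3.4 kcal/mol to +1.8 kcal/mol: a move of 1.6 kcal/mol.

With 354 pairs of 297 reactions of this class counted, a single barrier moves by a median of 8.6 kcal/mol, the gap of a pair by a median of 0.4 kcal/mol, signs left aside; eight of ten gaps stay within 0.8 kcal/mol; the order that is called at B3LYP/def2-SVP, in 214 pairs, stands at B3LYP-D3(BJ)/def2-SVP in 196, is turned round in 2 and is too close to call in 16; this pair is one of those counted.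

If a further pair of this class is in question, take the gap at B3LYP/def2-SVP as the estimate of the gap at B3LYP-D3(BJ)/def2-SVP, usually to within 0.8 kcal/mol; a barrier by itself moves by 8.6 kcal/mol in the median, at least twice as far as a gap (0.4 kcal/mol); how true either level is lies outside these numbers.

This pair's own move of the gap, 1.6 kcal/mol, lies beyond the 0.8 kcal/mol that covers eight cases of ten; and the order stands: the lower barrier is the methoxycarbonyl member's at B3LYP/def2-SVP and at B3LYP-D3(BJ)/def2-SVP.

How often such an estimate holds was counted on some computed cases of the class; for further cases it may hold less often.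

With the geometries unchanged, a better level, ωB97M-V/def2-TZVP, gives barriers of 9.5 kcal/mol for the methoxycarbonyl member and 13.4 kcal/mol for the trifluoroacetyl member.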